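`C=[C:5]=[C:2](C)/[C:7](N)=[N:9]\C`

On the reacting atoms of this step the groups are plain to see: a methyl group on C2, an amino group on C7, a methyl group on N9, and a methylene end on C5, in `C=[C:5]=[C:2](C)/[C:7](N)=[N:9]\C>>C=[C:5]1[N:9](C)[C:7](N)=[C:2]1C`. By its class are meant the steps of two public data sets, computed anew, that share its pattern of bonds formed, broken and changed in order between the same elements.

The reactant is an open chain made of two parts joined by a single bond. One part is an allene: the methylene carbon is double bonded to C5, and C5 is double bonded to C2. C5 carries no hydrogen and no substituent of its own, and C2 carries the methyl group. The other part is an amidine: C7 holds the amino group and is double bonded to N9, and N9 carries the second methyl group. Along the chain, C5, C2, C7 and N9 stand in a row, with C5 and N9 at the two ends of that row.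

The step involves one molecule, which closes on itself. N9-C5 forms, a new bond between the two ends of the row. C2-C5 drops to a single bond. C7-N9 drops to a single bond as well. C7-C2 rises to a double bond. No bond breaks, no hydrogen changes place, and the bonds to the amino group and to the two methyl groups stay as drawn. At the saddle point the reacting atoms form a ring of four atoms.

What is new in the product is a four-membered ring of C5, N9, C7 and C2, with its one double bond between C2 and C7. C5 now bears the methylene group as a double bond outside the ring, and N9 is a ring nitrogen with its methyl group.

Barriers from the minimum at the reactant end of the path, in electronic energy, in the gas phase, on geometries optimised at B3LYP-D3(BJ)/def2-SVP. At B3LYP/def2-SVP this step's barrier is 42.6 kcal/mol, at B3LYP-D3(BJ)/def2-SVP 42.5 kcal/mol: a move by -0.1 kcal/mol. The class's own record, 261 steps computed alike: a median move of -0.1 kcal/mol, eight of ten from -0.7 kcal/mol to +0.4 kcal/mol: this step lies inside that span. A small median move, -0.1 kcal/mol: what counts on a next step of this class computed alike is the allowance, 0.6 kcal/mol around the barrier at B3LYP/def2-SVP with the median added: it held in eight of ten or more of these steps. For this step too the sum came within the allowance: 42.5 kcal/mol, 0.0 kcal/mol from its barrier at B3LYP-D3(BJ)/def2-SVP; with nothing added the two barriers lie 0.1 kcal/mol apart; this step is itself among the 261 steps counted.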